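`O=C(C(F)(F)F)[C:7](C(=O)C(F)(F)F)=[S+:9][O-:1].c1coc([C:8]#[CH:6])n1`

Notes to self, level check on one saddle point. C7 carries two carbonyl groups, each capped by a trifluoromethyl group, and it is double-bonded to S9, which holds O1; S9 has the formal plus charge and O1 the formal minus charge. On the alkyne, C8 bears an oxazole ring and C6 bears a hydrogen, with the triple bond C6-C8 between them. As drawn: `O=C(C(F)(F)F)[C:7](C(=O)C(F)(F)F)=[S+:9][O-:1].c1coc([C:8]#[CH:6])n1>>O=C(C(F)(F)F)[C:7]1(C(=O)C(F)(F)F)[S:9][O:1][C:8](c2ncco2)=[CH:6]1`. As drawn, from left to right, this step is a 1,3-dipolar cycloaddition of a sulfine (a thiocarbonyl oxide) to an alkyne. Two bonds form, C7-C6 and O1-C8. C7-S9 drops to a single bond, and C6-C8 drops from a triple to a double bond. The product as drawn has a new ring of five atoms, made of C7, S9, O1, C8 and C6, with the oxazole ring on C8 and both carbonyl groups on C7.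

The saddle point and the minima on both sides were optimised at B3LYP-D3(BJ)/def2-SVP, and every other level here is a single point on those geometries. At the saddle point the reacting atoms form a ring of five atoms. How high is the barrier at the geometry's own level, and how much energy separates the two sides? What do the other levels give on the same structures, and how far does each one stand from the geometry's own level?

Unless something else is named, an energy here is an electronic energy at B3LYP-D3(BJ)/def2-SVP in the gas phase and a barrier is counted from the separated molecules. The geometry's own level comes first: the calculation arrives at a barrier of 10.5 kcal/mol in electronic energy above the separated molecules at B3LYP-D3(BJ)/def2-SVP in the gas phase. Between the two sides lies a reaction energy of -67.7 kcal/mol in electronic energy between the separate, relaxed molecules of the two sides at B3LYP-D3(BJ)/def2-SVP in the gas phase.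

Two levels with another basis set come next. What does B3LYP/6-31G(d) give for this saddle point? On those geometries the calculation yields a barrier of 18.2 kcal/mol in electronic energy above the separated molecules at B3LYP/6-31G(d)//B3LYP-D3(BJ)/def2-SVP in the gas phase. For the two sides it has a reaction energy of -57.9 kcal/mol in electronic energy between the separate, relaxed molecules of the two sides at B3LYP/6-31G(d)//B3LYP-D3(BJ)/def2-SVP in the gas phase. Set against B3LYP-D3(BJ)/def2-SVP, B3LYP/6-31G(d)//B3LYP-D3(BJ)/def2-SVP raises the barrier, counted from the separated molecules, by 7.7 kcal/mol; both barriers are in electronic energy in the gas phase.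

And B3LYP-D3(BJ)/def2-TZVP, on the same structures? On the same geometries the calculation delivers a barrier of 19.9 kcal/mol in electronic energy above the separated molecules at B3LYP-D3(BJ)/def2-TZVP//B3LYP-D3(BJ)/def2-SVP in the gas phase. Across the step it has a reaction energy of -49.1 kcal/mol in electronic energy between the separate, relaxed molecules of the two sides at B3LYP-D3(BJ)/def2-TZVP//B3LYP-D3(BJ)/def2-SVP in the gas phase. Set against B3LYP-D3(BJ)/def2-SVP, B3LYP-D3(BJ)/def2-TZVP//B3LYP-D3(BJ)/def2-SVP raises the barrier, counted from the separated molecules, by 9.4 kcal/mol; both barriers are in electronic energy in the gas phase.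

Two levels remain, and both keep the basis set of the geometry's level. What comes from PBE0-D3(BJ)/def2-SVP? On those geometries the result is a barrier of 9.8 kcal/mol in electronic energy above the separated molecules at PBE0-D3(BJ)/def2-SVP//B3LYP-D3(BJ)/def2-SVP in the gas phase. The two sides stand at a reaction energy of -75.9 kcal/mol in electronic energy between the separate, relaxed molecules of the two sides at PBE0-D3(BJ)/def2-SVP//B3LYP-D3(BJ)/def2-SVP in the gas phase. Set against B3LYP-D3(BJ)/def2-SVP, PBE0-D3(BJ)/def2-SVP//B3LYP-D3(BJ)/def2-SVP moves the barrier, counted from the separated molecules, by 0.7 kcal/mol: the two values count as about the same; both barriers are in electronic energy in the gas phase.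

Last on my list: what does ωB97X-D/def2-SVP give? On the same geometries the answer is a barrier of 16.8 kcal/mol in electronic energy above the separated molecules at ωB97X-D/def2-SVP//B3LYP-D3(BJ)/def2-SVP in the gas phase. For the step as a whole the calculation has a reaction energy of -73.3 kcal/mol in electronic energy between the separate, relaxed molecules of the two sides at ωB97X-D/def2-SVP//B3LYP-D3(BJ)/def2-SVP in the gas phase. Set against B3LYP-D3(BJ)/def2-SVP, ωB97X-D/def2-SVP//B3LYP-D3(BJ)/def2-SVP raises the barrier, counted from the separated molecules, by 6.3 kcal/mol; both barriers are in electronic energy in the gas phase.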